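The reactant `O=[CH:3][NH:5][CH:9]1CC1` carries three groups on the nitrogen N5: a hydrogen, the formyl carbon C3 and the ring carbon C9. C3 bears a doubly bonded oxygen and one hydrogen of its own. C9 belongs to a ring of three carbons and bears the hydrogen H9. With labels the step is `O=[CH:3][NH:5][CH:9]1CC1>>C1C[C:9]1=[NH:5].O=[CH2:3]`.

Which bonds must change? H9 moves from the ring carbon to the formyl carbon: C9-H9 breaks and C3-H9 forms. The bond C3-N5 breaks, which sets `[CH2:3]=O` free. The bond N5-C9 rises to a double bond and leaves `[NH:5]=[C:9]1CC1`. The reacting atoms C9, H9, C3 and N5 form a ring of four atoms at the transition state.

What would one expect from the structures alone? The forecaster reasoned that a hydrogen passed between two carbons joined only through one nitrogen would find poor overlap. It thought that the link between the nitrogen lone pair and the carbonyl group would have to be given up on the way. The forecaster judged that neither the nitrogen nor the oxygen could offer help, so it expected a costly climb. It expected the products to lie above the reactant, and it reasoned that the transition state should therefore come late. On the sequence, the forecaster pictured the moving hydrogen as the driver. It thought that H9 would loosen from C9 and near C3, that the lone pair would then be pushed toward C9, and that only this would expel the carbonyl fragment. The new bond to C3 should thus change before the bond from C3 to nitrogen. The forecaster expected no intermediate and a path in one stage.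

Two conventions are needed before the path is followed. For the energies, energies are given in electronic energy at B3LYP-D3(BJ)/def2-SVP in the gas phase, unless something else is named, and a barrier is counted from the minimum at the reactant end of the path. For the bonds, bond orders are Wiberg bond orders in the IAO basis and charges are IAO charges.

Where do the atoms stand at the start of the stretch? The things to look at are the distance from H9 to C3 and the two bonds that will break. 2% into the stretch of the path in which the bonds change, the electronic energy at B3LYP-D3(BJ)/def2-SVP in the gas phase stands at 25.4 kcal/mol above the minimum at the reactant end of the path; C3-H9 is 2.13 Å long (bond order 0.01), C9-H9 is 1.10 Å long (0.92), C3-N5 is 1.42 Å long (1.04).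

Where is the top? In the calculation, the transition state lies at 72% of the stretch of the path in which the bonds change. The same three bonds are the ones to inspect there. 72% into the stretch of the path in which the bonds change, the electronic energy at B3LYP-D3(BJ)/def2-SVP in the gas phase stands at 95.9 kcal/mol above the minimum at the reactant end of the path; C3-H9 is 1.29 Å long (bond order 0.52), C9-H9 is 1.46 Å long (0.31), C3-N5 is 1.89 Å long (0.47). As to the place of the saddle point, the blind forecast that the transition state would be late holds: judged by how far the bond changes have come, the transition state is late.

Do the two breaking bonds differ at that point? The bond orders say that C9-H9 and C3-N5 are about equally far along at the transition state.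

What of the sequence? For the hydrogen's new bond, C3-H9 reaches half of its change at 71% of the stretch of the path in which the bonds change. For the bond to nitrogen, C3-N5 reaches half of its change at 65% of that stretch. On the question of sequence, the blind forecast that C3-H9 would change before C3-N5 along the path has the numbers leaning against it: they put C3-N5 ahead, though not by enough on every measure for a firm call.

How many stages has the path? The forecast that the path would run in one stage holds: the path runs in one stage.

How high is the climb? The path's own level yields a barrier in electronic energy above the minimum at the reactant end of the path at B3LYP-D3(BJ)/def2-SVP in the gas phase that comes to 95.9 kcal/mol. A single point on the same geometry has a barrier in electronic energy above the minimum at the reactant end of the path at ωB97M-V/def2-TZVP//B3LYP-D3(BJ)/def2-SVP in the gas phase that comes to 96.1 kcal/mol. The blind forecast of 75.0 kcal/mol for the barrier in electronic energy above the minimum at the reactant end of the path at B3LYP-D3(BJ)/def2-SVP in the gas phase was 20.9 kcal/mol too low.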